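`C[CH3:1].C[C:7](C)(O)[CH:3]=O`

C7 carries a hydroxyl group and two methyl groups, and its fourth bond goes to C3, the carbon of an aldehyde group. C3 has its oxygen and one hydrogen of its own. The other partner is ethane, where C1 carries H1 and is joined to a methyl group. The reaction as drawn is `C[CH3:1].C[C:7](C)(O)[CH:3]=O>>C[CH:7](C)O.C[CH2:1][CH:3]=O`. Reading the two sides against each other, C1-H1 breaks, C7-C3 breaks, C7-H1 forms and C3-C1 forms. The aldehyde group goes over from C7 to C1, and H1 goes the opposite way, from C1 to C7. The alcohol on the right has its new hydrogen on the carbon that bears the hydroxyl group, and the aldehyde on the right has an ethyl group on C3. The reacting atoms C1, H1, C7 and C3 form a ring of four atoms at the transition state.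

From these structures the forecaster reasoned that no pi system could relay electrons around the four centres. The forecaster judged the step a forbidden exchange between two strong saturated bonds. The forecaster inferred the size of the barrier from that forbidden character. The forecaster reasoned that C7 should carry a developing positive charge well. The hydroxyl oxygen and the two methyl groups would help it do so. The forecaster expected H1 to travel to C7 first as a hydride. C7-C3 would loosen meanwhile, and C3 would swing toward C1 only afterward. So C7-H1 should change before C3-C1. The path should then run in two stages through a single transition state. The forecaster reasoned that the strengths of the bonds made and lost would nearly cancel. The transition state should therefore sit centrally on the path.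

Now for what the calculation finds on this step, where energies are given in electronic energy at B3LYP-D3(BJ)/def2-SVP in the gas phase, unless something else is named, and a barrier is counted from the complex of the two partners. Throughout, by bond order is meant the Wiberg bond order in the IAO basis.

The first place to look is the ring of reacting atoms near the start of the stretch, with its two gaps to close and its two bonds to open. At 2% of the stretch of the path in which the bonds change the electronic energy at B3LYP-D3(BJ)/def2-SVP in the gas phase is 23.5 kcal/mol above the complex of the two partners, with C7-H1 at 2.08 Å (bond order 0.00), C3-C1 at 2.40 Å (0.06), C1-H1 at 1.09 Å (0.88), C7-C3 at 1.65 Å (0.86).

How high is the top of the climb? The climb comes out as an 80.9 kcal/mol barrier in electronic energy above the complex of the two partners at B3LYP-D3(BJ)/def2-SVP in the gas phase. Beside it stands an 84.4 kcal/mol barrier in electronic energy above the complex of the two partners at ωB97M-V/def2-TZVP//B3LYP-D3(BJ)/def2-SVP in the gas phase. The blind forecast of 75.0 kcal/mol for the barrier in electronic energy above the complex of the two partners at B3LYP-D3(BJ)/def2-SVP in the gas phase lies 5.9 kcal/mol under the calculated value.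

Where on the path does that top lie? The transition state lies at 45% of the stretch of the path in which the bonds change. The four reacting atoms at that spot are the next thing to look at. At 45% of the stretch of the path in which the bonds change the electronic energy at B3LYP-D3(BJ)/def2-SVP in the gas phase is 80.9 kcal/mol above the complex of the two partners, with C7-H1 at 1.54 Å (bond order 0.19), C3-C1 at 1.94 Å (0.46), C1-H1 at 1.52 Å (0.21), C7-C3 at 2.00 Å (0.39). The blind forecast that the transition state would be central holds: judged by how far the bond changes have come, the transition state is central.

Do the four bonds change in one go, or one after the other? For each bond, the place to look is the midway mark of its change. C1-H1 reaches half of its change at 38% of the stretch of the path in which the bonds change, and C7-C3 reaches half of its change at 42% of that stretch. C3-C1 reaches half of its change at 47% of that stretch, and C7-H1 reaches half of its change at 54% of that stretch. At the saddle point the comparison runs bond against bond. At the transition state, C1-H1 is further along than C3-C1, and at the transition state, C7-H1 is less advanced than C3-C1. At the transition state, C1-H1 is further along than C7-H1, and at the transition state, C7-H1 is less advanced than C7-C3. On the sequence of the two forming bonds, the blind forecast that C7-H1 would change before C3-C1 along the path has the numbers leaning against it: they put C3-C1 ahead, though not by enough on every measure for a firm call. For the overall shape of the path, the forecast that the path would run in two stages does not hold: the path runs in one stage.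

The last stop is the far side of the top, near the close of the stretch, with the same four distances to read off. At 98% of the stretch of the path in which the bonds change the electronic energy at B3LYP-D3(BJ)/def2-SVP in the gas phase is 22.3 kcal/mol above the complex of the two partners, with C7-H1 at 1.08 Å (bond order 0.80), C3-C1 at 1.53 Å (0.97), C1-H1 at 2.14 Å (0.00), C7-C3 at 2.56 Å (0.04). The point at 98% of that stretch is not the path's end: its energy stands 21.7 kcal/mol above the minimum at the product end of the path. The calculation gives a reaction energy in electronic energy between the minima at the two ends of the path at B3LYP-D3(BJ)/def2-SVP in the gas phase that comes to 0.6 kcal/mol.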